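The lactone `O=[C:6]1[CH2:5][CH:4]=[C:8](F)[C@@H:1](c2ccccc2)[O:9]1` carries its two distinguishing groups on neighbouring ring atoms: a phenyl group on C1 and a fluorine on C8. C1 also bears the ring oxygen O9, which is joined to the carbonyl carbon C6, and C6 is joined to the methylene carbon C5. The ring double bond links C4 and C8. The ring has six atoms, five of them carbon.

Loss of carbon dioxide, `O=[C:6]=[O:9]`, breaks C5-C6 and C1-O9. C6 and O9 leave in the carbon dioxide, and C5, C4, C8 and C1 remain as a fluorinated diene. C5-C4 and C8-C1 each rise to a double bond, C4-C8 drops to a single bond, and O9-C6 rises to a double bond. Both paths change exactly these bonds. The fork lies in the new double bond between C8 and C1: one path ends in the Z-alkene `C=C/C(F)=C/c1ccccc1`, the other in the E-alkene `C=C/C(F)=C\c1ccccc1`.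

The forecaster reasoned that the two paths would differ only in how the groups on C1 would be disposed. The diene was expected to leave the ring in a cisoid arrangement. The phenyl group would then point either toward C5 or away from it. On the E-alkene path the phenyl group would sit inside the forming diene against the hydrogens on C5. That position should also twist the phenyl group out of conjugation with the developing double bond. On the Z-alkene path the phenyl group would point outward, and the forecaster mistakenly thought that the fluorine would take the inside position, which in fact goes to the hydrogen on C1. On that premise, the forecaster judged that fluorine would tolerate that position cheaply. The forecaster assumed that the lowest minimum of the lactone would hold the phenyl group pseudo-equatorially. That arrangement should lead into the outward trajectory, while the E-alkene path would need a flip to a pseudo-axial phenyl group or a distorted transition state. The forecaster expected that the Z-alkene path would have the lower barrier. The forecaster expected that the gap would be of the order of the penalty for a phenyl group inside a cisoid diene.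

The level is ωB97M-V/def2-TZVP//B3LYP-D3(BJ)/def2-SVP in the gas phase and the energies are given in electronic energy, unless something else is named; a barrier is counted from the reactant at its lowest located minimum. For the order of the two barriers, the blind forecast that the Z-alkene path would have the lower barrier holds: the barrier in electronic energy above the reactant at its lowest located minimum at ωB97M-V/def2-TZVP//B3LYP-D3(BJ)/def2-SVP in the gas phase on the Z-alkene path, 41.0 kcal/mol, is lower than that on the E-alkene path, 47.8 kcal/mol. The blind forecast of 4.0 kcal/mol for the gap by which the Z-alkene path would lie below the other, both barriers taken in electronic energy above the reactant at its lowest located minimum at ωB97M-V/def2-TZVP//B3LYP-D3(BJ)/def2-SVP in the gas phase, came out 2.8 kcal/mol too small.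

Set side by side, the barrier in electronic energy above the reactant at its lowest located minimum at ωB97M-V/def2-TZVP//B3LYP-D3(BJ)/def2-SVP in the gas phase of the Z-alkene path lies 6.8 kcal/mol below that of the E-alkene path. The Z-alkene path is favoured over the E-alkene path, of the paths computed.

Where do the two transition states differ in the bonds that change? By bond order is meant the Wiberg bond order in the IAO basis, by charge the IAO charge, at B3LYP-D3(BJ)/def2-SVP. Each path breaks C5-C6 and C1-O9, and the question is how much of each change has happened at the saddle point. The transition state is central in both paths. On the Z-alkene path, C1-O9 is further along than C5-C6 at the Z-alkene transition state. On the E-alkene path, C1-O9 is further along than C5-C6 at the E-alkene transition state. For C5-C6 the two saddle points can be compared directly: the share of its change in bond order that C5-C6 has made at the E-alkene transition state, 34%, is larger than that at the Z-alkene transition state, 27%. Across the remaining quantities, the two paths are about the same in the share of its change in bond order that C1-O9 has made, the charge on C5, the charge on C1, the charge on O9 and the charge on C6, all at the transition state.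

Each path ends in carbon dioxide and one of the two alkene isomers. Between those end points, the reaction energy in electronic energy between the separate, relaxed molecules of the two sides at ωB97M-V/def2-TZVP//B3LYP-D3(BJ)/def2-SVP in the gas phase on the Z-alkene path, -2.9 kcal/mol, is lower than that on the E-alkene path, -1.0 kcal/mol. The method used for the geometries supplies its own pair of barriers: the barrier in electronic energy above the reactant at its lowest located minimum at B3LYP-D3(BJ)/def2-SVP in the gas phase on the E-alkene path, 40.0 kcal/mol, is higher than that on the Z-alkene path, 33.3 kcal/mol.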